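What does it cost to join two small molecules into one ring, and where does that cost fall?

The step as drawn is `FC(F)(F)[C:5]#[N+:1][S-:6].c1csc([CH:9]=[O:8])c1>>FC(F)(F)[C:5]1=[N:1][S:6][C@@H:9](c2cccs2)[O:8]1`.

As drawn, from left to right, this step is a 1,3-dipolar cycloaddition of a nitrile sulfide to a carbonyl group.

Partner A is `FC(F)(F)[C:5]#[N+:1][S-:6]`, which bears N1, C5 and S6, and partner B is `[O:8]=[CH:9]c1cccs1`, which bears O8 and C9.

Which bonds have to change? Reading the two sides of the drawing, two bonds form, C5-O8 and S6-C9. The atoms C5, N1, S6, C9 and O8 then make up a five-membered ring. C5-N1 is drawn as a triple bond on the left and as a double bond on the right. O8-C9, drawn double on the left, drops to a single bond.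

What sits on the reacting atoms? C5 carries the trifluoromethyl group, and S6 is a terminal atom joined only to N1. C9 carries a hydrogen and the thiophene ring, and O8 is joined only to C9. Two questions are open. How far apart are the new ring atoms at the transition state, and how much of each new bond exists there?

Start with the distances. The optimised transition state has 1.89 Å for C5-O8 and 2.82 Å for S6-C9 at the transition state. For comparison, the finished ring has a C5-O8 distance of 1.36 Å at the product end of the path and an S6-C9 distance of 1.90 Å.

Distances alone leave the second question open, so bond orders come next. By bond order is meant the Wiberg bond order in the IAO basis, by charge the IAO charge, at B3LYP-D3(BJ)/def2-SVP. The computed saddle point has C5-O8 with a bond order of 0.35 at the transition state and S6-C9 with a bond order of 0.24. Among the bonds already present in the reactants, it has C5-N1 with a bond order of 2.17 and O8-C9 with a bond order of 1.50. C5-O8 has covered 33% of the way to its product bond order, and S6-C9 has covered 26% of the way to its product bond order. On average the two forming bonds stand at 29% of their change in bond order.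

Where, then, does this point lie between the two ends? This is an early transition state. Along the path the bonds change in one stage.

Does charge pass from one partner to the other on the way there? In the calculation, the transition state holds a net charge of -0.01 e on partner A at the transition state and a net charge of 0.01 e on partner B at the transition state. Which pairing of frontier orbitals lies closer? The gap from the HOMO of partner B to the LUMO of partner A at B3LYP-D3(BJ)/def2-SVP, 5.4 eV, is larger than the gap from the HOMO of partner A to the LUMO of partner B at B3LYP-D3(BJ)/def2-SVP, 4.9 eV.

Now the energy. Energies are given in free energy (low modes after Grimme, 1 M) at M06-2X/def2-TZVP//B3LYP-D3(BJ)/def2-SVP in the gas phase, unless something else is named, and a barrier is counted from the complex of the two partners.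

How high is the climb? It comes out as a 13.1 kcal/mol barrier in free energy (low modes after Grimme, 1 M) above the complex of the two partners at M06-2X/def2-TZVP//B3LYP-D3(BJ)/def2-SVP in the gas phase.

What does it cost, in electronic energy, to bend each partner into its shape at the transition state? The electronic distortion energy of partner B at B3LYP-D3(BJ)/def2-SVP in the gas phase, 3.6 kcal/mol, is smaller than that of partner A, 15.9 kcal/mol. Set against that cost is an electronic interaction energy of -18.9 kcal/mol between the two distorted partners at the transition state at B3LYP-D3(BJ)/def2-SVP in the gas phase.

Where does the step end? The calculation gives a reaction energy in free energy (low modes after Grimme, 1 M) between the minima at the two ends of the path at M06-2X/def2-TZVP//B3LYP-D3(BJ)/def2-SVP in the gas phase that comes to -29.2 kcal/mol.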